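Student: What actually happens, bond by bond, in `CCOC(=O)[C:2]#[N+:5][O-:8].C[CH:6]=[S:3]>>CCOC(=O)[C:2]1=[N:5][O:8][C@@H:6](C)[S:3]1`?

Tutor: Where on the way from those two molecules to the ring does the top of the climb lie? Start with the drawing, since everything we can say begins there. The step drawn here, read from left to right, is a 1,3-dipolar cycloaddition of a nitrile oxide to a thiocarbonyl group. Partner A is `CCOC(=O)[C:2]#[N+:5][O-:8]`, which bears C2, N5 and O8, and partner B is `C[CH:6]=[S:3]`, which bears S3 and C6.

Now read the two sides against each other. Two bonds form: C2-S3 and O8-C6. The product is a ring of five atoms, running C2, N5, O8, C6, S3 and back to C2. In partner A, N5 bears a formal plus charge and O8 a formal minus charge, and the product carries neither. C2 holds the ester group, and that group stays on C2 in the ring. C6 holds a methyl group and a hydrogen. S3-C6 drops to a single bond. C2-N5 is drawn triple on the left and double on the right. N5-O8 is drawn single on both sides.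

That leaves several questions open. How long are the new bonds at the top? How far has each one come? Does the path run in one stage or in more? Which partner gives electrons to the other? And what does all of this cost?

Go to the saddle point. It has a single imaginary frequency of 264i cm-1, and the reacting atoms form a ring of five atoms there. The two new contacts measure 2.46 Å for C2-S3 and 2.41 Å for O8-C6 at the transition state. For comparison, the finished ring has a C2-S3 distance of 1.77 Å at the product end of the path and an O8-C6 distance of 1.44 Å.

Distances alone give only part of the story, so turn to the bonding itself. Here by bond order is meant the Wiberg bond order in the IAO basis, by charge the IAO charge, at B3LYP-D3(BJ)/def2-SVP. The new bonds show a C2-S3 bond order of 0.26 at the transition state and an O8-C6 bond order of 0.19. C2-S3 stands at 25% of its change in bond order, and O8-C6 stands at 20% of its change in bond order. On average the two forming bonds stand at 23% of their change in bond order. The bonds of the starting molecules show a C2-N5 bond order of 2.11, an S3-C6 bond order of 1.67 and an N5-O8 bond order of 1.46. That answers the opening question: the transition state is early. As for the course of the path, along the path the bonds change in one stage.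

Energies come next. Throughout, the level is ωB97M-V/def2-TZVP//B3LYP-D3(BJ)/def2-SVP in the gas phase, the energies are given in electronic energy and a barrier is counted from the separated molecules, unless something else is named. Take the electrons: the gap from the HOMO of partner A to the LUMO of partner B at B3LYP-D3(BJ)/def2-SVP, 5.5 eV, is larger than the gap from the HOMO of partner B to the LUMO of partner A at B3LYP-D3(BJ)/def2-SVP, 4.2 eV. At the saddle point the calculation has a net charge of 0.00 e on partner A at the transition state and a net charge of 0.00 e on partner B at the transition state.

What does it cost to bend each partner into its shape at the top? Here the electronic distortion energy of partner A at B3LYP-D3(BJ)/def2-SVP in the gas phase, 11.2 kcal/mol, is larger than that of partner B, 1.5 kcal/mol. Against that cost stands an electronic interaction energy of -12.9 kcal/mol between the two distorted partners at the transition state at B3LYP-D3(BJ)/def2-SVP in the gas phase.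

So how high is the top? The step has a barrier of 3.4 kcal/mol at ωB97M-V/def2-TZVP//B3LYP-D3(BJ)/def2-SVP in the gas phase, in electronic energy, above the separated molecules. And where does it end? The ring lies at the close of the path, with a -50.9 kcal/mol reaction energy at ωB97M-V/def2-TZVP//B3LYP-D3(BJ)/def2-SVP in the gas phase, in electronic energy, between the separate, relaxed molecules of the two sides.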